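The ring in which the bonds change has to be found in the structures, so the reaction comes before anything else: `CC(=O)/[CH:6]=[CH:1]/[CH:3]=[CH2:5].COC(OC)[CH:2]=[O:8]>>COC(OC)[C@@H:2]1[CH2:5][CH:3]=[CH:1][C@H:6](C(C)=O)[O:8]1`. At the saddle point the reacting atoms form a ring of six: C5, C3, C1, C6, O8 and C2.

As drawn, from left to right, this step is a hetero-Diels-Alder reaction of a diene with a heterodienophile.

Which bonds must change? C5-C2 and C6-O8 are new bonds that form. C2-O8 drops to a single bond, as do C5-C3 and C1-C6, and C3-C1 rises to a double bond. The dimethoxymethyl group stays on C2 and the acetyl group stays on C6. The transition state is endo, with the acetyl carbonyl group s-cis to the C1-C6 double bond.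

Where do the structures come from? The saddle point and the minima on both sides were optimised at B3LYP-D3(BJ)/def2-SVP, and every other level here is a single point on those geometries. Two things remain open. How high does the saddle point stand above the separated molecules? How far does that number differ from one level to the next? Energies are given in electronic energy at B3LYP-D3(BJ)/def2-SVP in the gas phase and a barrier is counted from the separated molecules, unless something else is named.

Take first the pair of levels that differ in basis set alone. With B3LYP-D3(BJ)/def2-SVP as the reference, M06-2X/6-31G(d)//B3LYP-D3(BJ)/def2-SVP gives a barrier, counted from the separated molecules, that is 2.2 kcal/mol higher, in electronic energy in the gas phase. For the second of that pair, with B3LYP-D3(BJ)/def2-SVP as the reference, M06-2X/6-311+G(d,p)//B3LYP-D3(BJ)/def2-SVP gives a barrier, counted from the separated molecules, that is 4.4 kcal/mol higher, in electronic energy in the gas phase. What of a level that keeps the basis set of the reference? With B3LYP-D3(BJ)/def2-SVP as the reference, PBE0-D3(BJ)/def2-SVP//B3LYP-D3(BJ)/def2-SVP gives a barrier, counted from the separated molecules, that is 2.1 kcal/mol lower, in electronic energy in the gas phase. Two levels remain, and each needs its own check. With B3LYP-D3(BJ)/def2-SVP as the reference, ωB97X-D/6-311+G(d,p)//B3LYP-D3(BJ)/def2-SVP gives a barrier, counted from the separated molecules, that is 5.4 kcal/mol higher, in electronic energy in the gas phase. For the remaining one, with B3LYP-D3(BJ)/def2-SVP as the reference, ωB97M-V/def2-TZVP//B3LYP-D3(BJ)/def2-SVP gives a barrier, counted from the separated molecules, that is 5.3 kcal/mol higher, in electronic energy in the gas phase.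

A shift is only a difference between two levels, and a sceptic still wants the barriers themselves. The reference stands at a barrier of 16.8 kcal/mol above the separated molecules, in electronic energy at B3LYP-D3(BJ)/def2-SVP in the gas phase. In the same order of levels, the calculation then has a barrier of 19.0 kcal/mol above the separated molecules, in electronic energy at M06-2X/6-31G(d)//B3LYP-D3(BJ)/def2-SVP in the gas phase. Beside it stands a barrier of 21.2 kcal/mol above the separated molecules, in electronic energy at M06-2X/6-311+G(d,p)//B3LYP-D3(BJ)/def2-SVP in the gas phase. Then comes a barrier of 14.7 kcal/mol above the separated molecules, in electronic energy at PBE0-D3(BJ)/def2-SVP//B3LYP-D3(BJ)/def2-SVP in the gas phase. Next stands a barrier of 22.2 kcal/mol above the separated molecules, in electronic energy at ωB97X-D/6-311+G(d,p)//B3LYP-D3(BJ)/def2-SVP in the gas phase. The list closes with a barrier of 22.1 kcal/mol above the separated molecules, in electronic energy at ωB97M-V/def2-TZVP//B3LYP-D3(BJ)/def2-SVP in the gas phase.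

One question is still open: what separates the two ends of the step? For the reference, the computed answer is a reaction energy that comes to -27.9 kcal/mol between the separate, relaxed molecules of the two sides, in electronic energy at B3LYP-D3(BJ)/def2-SVP in the gas phase. The pair that differ in basis set have a reaction energy that comes to -34.1 kcal/mol between the separate, relaxed molecules of the two sides, in electronic energy at M06-2X/6-31G(d)//B3LYP-D3(BJ)/def2-SVP in the gas phase and a reaction energy that comes to -29.2 kcal/mol between the separate, relaxed molecules of the two sides, in electronic energy at M06-2X/6-311+G(d,p)//B3LYP-D3(BJ)/def2-SVP in the gas phase. Then comes a reaction energy that comes to -36.6 kcal/mol between the separate, relaxed molecules of the two sides, in electronic energy at PBE0-D3(BJ)/def2-SVP//B3LYP-D3(BJ)/def2-SVP in the gas phase. The remaining two are a reaction energy that comes to -27.2 kcal/mol between the separate, relaxed molecules of the two sides, in electronic energy at ωB97X-D/6-311+G(d,p)//B3LYP-D3(BJ)/def2-SVP in the gas phase and a reaction energy that comes to -28.0 kcal/mol between the separate, relaxed molecules of the two sides, in electronic energy at ωB97M-V/def2-TZVP//B3LYP-D3(BJ)/def2-SVP in the gas phase.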